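Where between starting materials and products does the top of the climb lie in the step below?

The step as drawn is `C[C:11]1=[CH:10][CH2:13][CH2:5][CH:7]=[C:2]1F.C[C:1]#[C:9]C>>C[c:11]1[cH:10][cH:13][cH:5][cH:7][c:2]1F.C/[CH:1]=[CH:9]\C`.

The step drawn here, read from left to right, is a transfer of two hydrogens from a cyclohexadiene to an alkyne, drawn as one step.

Partner A is `C[C:11]1=[CH:10][CH2:13][CH2:5][CH:7]=[C:2]1F`, which bears C2, C5, C7, H5, C10, C11, H13 and C13, and partner B is `C[C:1]#[C:9]C`, which bears C1 and C9.

Walk round the ring of partner A from the methyl group. C11 carries that methyl group and is double-bonded to C10, C10 is joined to C13, C13 to C5 and C5 to C7. C7 is double-bonded to C2, and C2, which carries the fluorine, is bonded back to C11, giving a six-membered ring. C13 and C5 sit side by side, outside both drawn double bonds, and they hold the hydrogens that move: H13 on C13 and H5 on C5. The methyl group and the fluorine stand on the opposite side of the ring. In partner B, C1 and C9 are triply bonded, and each carries a methyl group.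

Two bonds form, H13-C1 and H5-C9, and two break, H13-C13 and C5-H5. On the right, the methyl group and the fluorine are still on neighbouring ring carbons, and C1 and C9 each carry one new hydrogen. Do the two hydrogens travel as a pair, or does one leave its carbon on its own? Have the new bonds come as far as the old ones have gone? And which partner pays more for the bending?

The starting ring has H13-C13 at 1.11 Å at the reactant end of the path and C5-H5 at 1.10 Å. The optimised transition state has 1.48 Å for H13-C1 and 1.49 Å for H5-C9 and 1.27 Å for H13-C13 and 1.26 Å for C5-H5 at the transition state.

By bond order is meant the Wiberg bond order in the IAO basis, by charge the IAO charge, at B3LYP-D3(BJ)/def2-SVP. How far has each bond come? H13-C1 has covered 35% of the way to its product bond order at the transition state, and H5-C9 has covered 34% of the way to its product bond order. On the ring side, H13-C13 has covered 37% of the way to its product bond order, and C5-H5 has covered 37% of the way to its product bond order. H13-C1, H5-C9, H13-C13 and C5-H5 are about equally far along at the transition state, and along the path the bonds change in one stage. Along the path H13-C1 and H5-C9 change together, and along the path H13-C13 and C5-H5 change together. On average the four forming and breaking bonds stand at 36% of their change in bond order at the transition state, and this is an early transition state.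

Does charge move between the partners? Partner A has given up 0.08 e of charge at the transition state, and partner B has taken up 0.08 e of charge at the transition state.

Now the height of the climb. Here the level is ωB97M-V/def2-TZVP//B3LYP-D3(BJ)/def2-SVP in the gas phase, energies are told in electronic energy and a barrier is measured from the separated molecules, save where something else is named. The calculation gives a 37.3 kcal/mol barrier in electronic energy above the separated molecules at ωB97M-V/def2-TZVP//B3LYP-D3(BJ)/def2-SVP in the gas phase.

What does it cost to bend each partner into shape? The electronic distortion energy of partner B at B3LYP-D3(BJ)/def2-SVP in the gas phase, 16.7 kcal/mol, is smaller than that of partner A, 27.5 kcal/mol. The 27.5 kcal/mol of electronic energy to distort partner A, the 16.7 kcal/mol of electronic energy to distort partner B and the electronic interaction energy of -17.8 kcal/mol between them add up to the barrier of 26.4 kcal/mol in electronic energy above the separated molecules at B3LYP-D3(BJ)/def2-SVP in the gas phase.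

And where does the step end? The calculation arrives at a -43.5 kcal/mol reaction energy in electronic energy between the separate, relaxed molecules of the two sides at ωB97M-V/def2-TZVP//B3LYP-D3(BJ)/def2-SVP in the gas phase.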